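`C[B:1](C)[C@H:6]1[CH:9]=[CH:2][CH:7]=[C:3]1Br>>C[B:1](C)[C@@H:9]1[CH:6]=[C:3](Br)[CH:7]=[CH:2]1`

`C[B:1](C)[C@H:6]1[CH:9]=[CH:2][CH:7]=[C:3]1F>>C[B:1](C)[C@@H:9]1[CH:6]=[C:3](F)[CH:7]=[CH:2]1`

As drawn, from left to right, either reaction is a [1,5]-sigmatropic shift of a boryl group around a cyclopentadiene ring.

The single change between the two structures stands on C3: the bromo member carries a bromine atom there, the fluoro member a fluorine atom. Each reactant is a cyclopentadiene, a ring of five carbons, bearing a dimethylboryl group. The boron atom B1 is bonded to the saturated ring carbon C6, whose ring neighbours are C9 and C3, and the ring double bonds are C9-C2 and C7-C3. In both reactions the B1-C9 bond forms and the B1-C6 bond breaks. C6-C3 and C2-C7 each rise to a double bond, while C9-C2 and C7-C3 each drop to a single bond. The changed group thus sits next to C6, the atom that loses boron, and gains no bond to boron itself. Each product has boron on C9, the saturated ring carbon there, with the halogen on the double-bonded C3.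

The zero of both barriers is the reactant at its lowest located minimum; gaps of 1.0 kcal/mol or less are left uncalled; electronic energy and the level B3LYP-D3(BJ)/def2-SVP apply to every barrier here; both media use one set of geometries, optimised in the gas phase. For the bromo member the barrier in the gas phase is 4.7 kcal/mol, for the fluoro member it is 3.5 kcal/mol; the fluoro member's is the lower by 1.2 kcal/mol. The bromo member comes to a barrier of 4.8 kcal/mol in a conductor-like polarizable continuum model of toluene, the fluoro member to one of 3.6 kcal/mol; the fluoro member's is the lower by 1.2 kcal/mol. With the change of medium the bromo member's barrier moves by +0.1 kcal/mol and the fluoro member's by +0.1 kcal/mol: taken as the fluoro member's barrier less the bromo member's, the gap is -1.2 kcal/mol before the change and after, the same to the tenth. Among 71 counted pairs that 53 reactions of the class form, a gap moves by 0.1 kcal/mol in the median where a barrier moves by 0.1 kcal/mol (sizes alone), and by 0.4 kcal/mol or less in eight pairs of ten; counted over the 45 pairs whose gap is called in the gas phase: the same order in the conductor-like model of toluene in 42, the other order in none, too close to call in 3; the count takes in this pair too. With a further pair of the class in view, the estimate of the gap in the conductor-like model of toluene is the gap in the gas phase, to within 0.4 kcal/mol in eight cases of ten; a barrier by itself moves by 0.1 kcal/mol in the median, no further than a gap (0.1 kcal/mol); these numbers are on the change of medium alone, not on how true the continuum model is. For this pair the gap's move is 0.0 kcal/mol: within the 0.4 kcal/mol that covers eight cases of ten; the pair's order holds: the fluoro member has the lower barrier in the gas phase and in the conductor-like model of toluene.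

How often such an estimate holds was counted on some computed cases of the class; for further cases it may hold less often.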